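`C[CH2:2][N:1]1[CH2:7][CH2:9]1`

At the saddle point of this step the reacting atoms form a ring of four atoms, N1, C2, C7 and C9, and every bond that changes runs between neighbours in that ring: `C[CH2:2][N:1]1[CH2:7][CH2:9]1>>C[CH2:2][CH2:7][N:1]=[CH2:9]`. In this step, as in every member of its class, a carbon-carbon bond forms, a carbon-carbon bond breaks, a carbon-nitrogen bond breaks and a carbon-nitrogen single bond becomes a double bond; the members are steps that start from one molecule, all from two public data sets and recomputed here. Of a structure only the changing bonds, and which of them have an atom in common, decide on membership; 10 non-hydrogen atoms is the largest member's size. The reactant is an aziridine, a neutral three-membered ring of N1, C7 and C9 in which C7 and C9 each carry two hydrogens. N1 has no hydrogen; its third substituent is an ethyl group, attached through the methylene carbon C2, which bears a methyl group and two hydrogens. In this step C2-C7 forms, joining the methylene carbon of the ethyl group to the ring carbon C7. C7-C9 breaks, which opens the three-membered ring, and C2-N1 breaks, which detaches the ethyl group from nitrogen. N1-C9 rises to a double bond. The product is a neutral open-chain imine. New in it are the C2-C7 bond, which makes C7, C2 and the methyl group a propyl chain on N1, and the double bond N1-C9, with C9 a terminal methylene carrying two hydrogens. B3LYP-D3(BJ)/def2-SVP for energies, geometries and harmonic frequencies alike, an ideal gas at 298.15 K and 1 atm; in this class one molecule passes through the saddle point, and barriers count from the minimum at the reactant end of the path. From electronic to Gibbs free energy a barrier adds three changes: zero-point energy, thermal enthalpy, and entropy times minus the temperature. In electronic energy the barrier is 95.0 kcal/mol, in free energy 92.3 kcal/mol: this step's correction comes to -2.7 kcal/mol. Among 151 steps of this class the correction runs from -4.1 kcal/mol to -1.5 kcal/mol in four cases of five, with -3.0 kcal/mol as its median; the step told here lies inside that range. An estimate for a further step of the class: its electronic barrier with 3.0 kcal/mol taken off, give or take 1.5 kcal/mol; at least four counted steps in five bear that out. Checked on this step itself: 92.0 kcal/mol from the rule, 92.3 kcal/mol from the calculation, a distance of 0.3 kcal/mol, inside the margin.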